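`[H]/N=[CH:7]/[N:6](C)[C:2](O)=[O:4]`

Student: What happens when C7 moves from N6 to O4 in `[H]/N=[CH:7]/[N:6](C)[C:2](O)=[O:4]`, and how high is the climb?

The forecaster thought first of a group walking across an amide-like linkage from nitrogen to oxygen. Let me set out what the drawing shows, and then go back to that reasoning. In the reactant, C7 carries an imine nitrogen and is bonded to N6, which also bears a methyl group and the carbon C2. C2 holds a hydroxyl group and a double bond to O4. In the product `[H]/N=[CH:7]/[O:4]/[C:2](O)=[N:6]/C`, C7 is bonded to O4. So N6-C7 breaks and C7-O4 forms. As drawn, C2-O4 drops to a single bond and N6-C2 rises to a double bond. No bond to hydrogen changes. The reacting atoms C7, N6, C2 and O4 form a ring of four atoms at the transition state.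

The forecaster reasoned that such a small ring would be costly to reach. It reasoned that the angle at C7 would have to close sharply, and that the migrating carbon could not bridge both heteroatoms with a good orbital. It also expected a price for disturbing the sharing of the N6 lone pair with the carbonyl group. The forecaster argued that the imine nitrogen on C7 could steady some positive character there, and that this would temper the barrier. For the geometry it expected both partial bonds to be long, with the forming bond the longer of the two. The forecaster judged that the saddle point would be central.

Now the calculation, starting with geometry. The breaking bond starts with N6-C7 at 1.40 Å at the reactant end of the path. In the optimised saddle point we find N6-C7 at 1.86 Å at the transition state. On this distance, the forecast of 1.80 Å for N6-C7 came out 0.06 Å too short, which counts as a hit. The new bond is the other side of the ring, and the same structure has C7-O4 at 1.72 Å. The forecast of 1.90 Å for C7-O4 came out 0.18 Å too long.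

Next, how far have the bonds come? A word on definitions: bond orders are Wiberg bond orders in the IAO basis and charges are IAO charges, at B3LYP-D3(BJ)/def2-SVP. By that measure, C7-O4 stands at 52% of its change in bond order at the transition state, and N6-C7 stands at 59% of its change in bond order. Across the pair, the two forming and breaking bonds have made 55% of their change in bond order on average. As for where the saddle point lies, the blind forecast that the transition state would be central holds: the saddle point is central.

Finally the energy, with its convention stated once: unless something else is named, an energy here is an electronic energy at ωB97M-V/def2-TZVP on geometries from B3LYP-D3(BJ)/def2-SVP in the gas phase, and a barrier is counted from the minimum at the reactant end of the path. For this migration the calculation gives a barrier of 61.2 kcal/mol in electronic energy above the minimum at the reactant end of the path at ωB97M-V/def2-TZVP//B3LYP-D3(BJ)/def2-SVP in the gas phase. Set against that number, the blind forecast of 38.0 kcal/mol for the barrier in electronic energy above the minimum at the reactant end of the path at ωB97M-V/def2-TZVP//B3LYP-D3(BJ)/def2-SVP in the gas phase came out 23.2 kcal/mol too low.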